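Question: for the loss of dihydrogen from `CC[C@H]1CC[CH2:7][O:1]1`, how high is the barrier at each of the levels applied to the optimised geometries?

Answer. Start from the structures as drawn. The reactant is a saturated five-membered ring that holds one oxygen, O1. On one side of O1 sits a ring carbon that bears an ethyl group and is a stereocentre; on the other side sits C7, a methylene carbon that bears H7a and H7b. With labels the step is `CC[C@H]1CC[CH2:7][O:1]1>>CC[C@H]1CC[C-:7]=[O+:1]1.[H][H]`. Both hydrogens leave from the same carbon: C7-H7b breaks, C7-H7a breaks, and H7b-H7a forms, so the second product is `[H][H]`. What remains is `CC[C@H]1CC[C-:7]=[O+:1]1`, in which C7 has only two neighbours, a ring carbon and O1, and is drawn with a negative formal charge next to a positive one on O1; C7-O1 rises to a double bond. The ethyl group and the stereocentre are drawn the same on both sides of the arrow.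

At the saddle point C7, H7a and H7b form a ring of three atoms, and the changing bond C7-O1 lies outside that ring. The saddle point and the minima on both sides of it were optimised at B3LYP-D3(BJ)/def2-SVP in the gas phase; every other level is a single point on those geometries.

Two things are open. How high is the barrier at the level of the geometries, and what does each of the other levels give? What does the dispersion term do to it?

On convention, energies are given in electronic energy at B3LYP-D3(BJ)/def2-SVP in the gas phase, unless something else is named, and a barrier is counted from the minimum at the reactant end of the path. As for the barriers, on the geometries optimised at B3LYP-D3(BJ)/def2-SVP, the saddle point's and those of the minima on both sides, the barrier in electronic energy above the minimum at the reactant end of the path in the gas phase comes to 82.8 kcal/mol at B3LYP-D3(BJ)/def2-SVP, 83.7 kcal/mol at B3LYP/def2-SVP and 86.8 kcal/mol at ωB97M-V/def2-TZVP.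

The reaction energies come next. At the level of the geometries the step has a 71.2 kcal/mol reaction energy in electronic energy between the minima at the two ends of the path at B3LYP-D3(BJ)/def2-SVP in the gas phase. Leaving the dispersion term out yields a 70.9 kcal/mol reaction energy in electronic energy between the minima at the two ends of the path at B3LYP/def2-SVP//B3LYP-D3(BJ)/def2-SVP in the gas phase. The third level yields a 68.9 kcal/mol reaction energy in electronic energy between the minima at the two ends of the path at ωB97M-V/def2-TZVP//B3LYP-D3(BJ)/def2-SVP in the gas phase.

Now the shifts of the barrier. For the dispersion term, at B3LYP-D3(BJ)/def2-SVP, in electronic energy, the D3(BJ) dispersion term moves the barrier, counted from the minimum at the reactant end of the path, by 0.9 kcal/mol, which counts as about the same. For the third level, set against B3LYP-D3(BJ)/def2-SVP, ωB97M-V/def2-TZVP//B3LYP-D3(BJ)/def2-SVP raises the barrier, counted from the minimum at the reactant end of the path, by 4.1 kcal/mol, both in electronic energy in the gas phase.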